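Begin at the reactant end of the path, where every bond is still the one in the drawing, and take nothing on trust: `CC(=O)[N-:8]/[N+:4](C)=[N:3]/C.N#CC[CH:5]=[CH2:9]>>CC(=O)[N:8]1[N:4](C)[N:3](C)[C@H:5](CC#N)[CH2:9]1`. The step drawn here, read from left to right, is a 1,3-dipolar cycloaddition of an azimine to an alkene. Read the labels one by one. One molecule is a chain of three nitrogens. N8, at one end, carries the acetyl group and the formal negative charge. N4, in the middle, carries a methyl group and the formal positive charge. N3, at the other end, carries a methyl group and is drawn with a double bond to N4. The other molecule has one carbon-carbon double bond, C5-C9: C5 bears the cyanomethyl group, and C9 is a methylene end.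

Now check the right-hand side of the drawing. The drawing settles which end of the chain meets which end of the alkene. N3 is joined to C5 and N8 is joined to C9, so two bonds form, N3-C5 and N8-C9. N3-N4 drops to a single bond, and C5-C9 drops to a single bond. The drawn ring has five members. The cyano group and the acetyl group stay as they are in the drawing.

Two conventions need stating ahead of any number. Unless the sentence names something else, read every energy as electronic energy at B3LYP-D3(BJ)/def2-SVP in the gas phase and every barrier as measured from the complex of the two partners. By bond order is meant the Wiberg bond order in the IAO basis.

How far apart do N3 and C5 stand at the start of the stretch, and N8 and C9? The point at 1% of the stretch of the path in which the bonds change has an electronic energy at B3LYP-D3(BJ)/def2-SVP in the gas phase of 5.4 kcal/mol above the complex of the two partners, with 2.70 Å for N3-C5 (bond order 0.05), 2.65 Å for N8-C9 (0.06).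

The transition state on this path is exo. Where does it lie? The transition state is reached at 54% of the stretch of the path in which the bonds change. What do N3-C5 and N8-C9 look like at that very point? The point at 54% of the stretch of the path in which the bonds change has an electronic energy at B3LYP-D3(BJ)/def2-SVP in the gas phase of 14.1 kcal/mol above the complex of the two partners, with 2.13 Å for N3-C5 (bond order 0.39), 2.07 Å for N8-C9 (0.39). How high is the barrier at this point? The calculation gives a barrier of 14.1 kcal/mol at B3LYP-D3(BJ)/def2-SVP in the gas phase, in electronic energy, above the complex of the two partners. Beside it stands a barrier of 18.9 kcal/mol at ωB97M-V/def2-TZVP//B3LYP-D3(BJ)/def2-SVP in the gas phase, in electronic energy, above the complex of the two partners. Does a transition state with these bond orders count as early or late? Early or late is judged here by the bond orders: on average the two forming bonds have come 39% of their way at the transition state (early under 40%, late over 60%), which makes it early; the place on the way, in per cent of the stretch, is a second measure. The path runs in one stage.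

On the product side of the transition state, how short have N3-C5 and N8-C9 become? The point at 99% of the stretch of the path in which the bonds change has an electronic energy at B3LYP-D3(BJ)/def2-SVP in the gas phase of 18.4 kcal/mol below the complex of the two partners, with 1.59 Å for N3-C5 (bond order 0.93), 1.55 Å for N8-C9 (0.93). The point at 99% of that stretch is not the path's end: its energy stands 9.6 kcal/mol above the minimum at the product end of the path. The step as drawn has a -28.0 kcal/mol reaction energy at B3LYP-D3(BJ)/def2-SVP in the gas phase, in electronic energy, between the minima at the two ends of the path.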